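Start with the drawing, and read off what sits on the atoms that react: `O=c1o[cH:8][cH:1][cH:3][cH:6]1.CO/[CH:5]=[CH:7]/[N+](=O)[O-]>>CO[C@@H:5]1[C@@H:8]2OC(=O)[C@@H:6]([CH:3]=[CH:1]2)[C@H:7]1[N+](=O)[O-]`. Keep it in front of you, because everything today is about these labelled carbons.

The left-hand partner is a six-membered ring that holds one oxygen and a carbonyl group, with the two joined to each other. Walk round it: from the carbonyl carbon you reach C6, then C3, then C1, then C8, then the ring oxygen, and that oxygen closes back onto the carbonyl carbon. So C6 stands next to the carbonyl carbon and C8 stands next to the ring oxygen. Each of these four ring carbons carries one hydrogen.

The right-hand partner is an alkene with its double bond at C7-C5. C5 carries the methoxy group, attached through its oxygen. C7 carries the nitro group, attached through its nitrogen, which is drawn with a formal positive charge, while one of its oxygens has a formal negative charge.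

Now read across the arrow. Two bonds form: C6-C7 and C8-C5. C3-C1 rises to a double bond. C7-C5, C6-C3 and C1-C8 each drop to a single bond. The ring oxygen and the carbonyl group stay in place, and in the drawn product they form a bridge between C6 and C8. The methoxy group stays on C5 and the nitro group stays on C7.

The step drawn here, read from left to right, is a Diels-Alder reaction of a 2-pyrone with an alkene.

Two conventions come in here. Barriers are counted from the complex of the two partners; unless something else is named they are given in electronic energy, in the gas phase, at B3LYP-D3(BJ)/def2-SVP. Alongside that, bond orders are Wiberg bond orders in the IAO basis and charges are IAO charges.

Along the path the bonds change in one stage. Where does the transition state lie? 51% of the stretch of the path in which the bonds change lies before the transition state. How far have the bond changes come there? Judged by how far the bond changes have come at the transition state, 46% on average (under 40% early, over 60% late), the transition state is central; the per cent of the stretch says where it lies on the way, which is another measure.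

Now look at the atom pairs themselves, C6 with C7 and C8 with C5. 50% of the way along the stretch of the path in which the bonds change the electronic energy at B3LYP-D3(BJ)/def2-SVP in the gas phase lies 31.2 kcal/mol above the complex of the two partners; C6-C7 measures 2.19 Å (bond order 0.38), C8-C5 measures 2.05 Å (0.46). How high is the barrier? The calculation gives a 31.3 kcal/mol barrier in electronic energy above the complex of the two partners at B3LYP-D3(BJ)/def2-SVP in the gas phase. Right beside it stands a 32.7 kcal/mol barrier in electronic energy above the complex of the two partners at ωB97M-V/def2-TZVP//B3LYP-D3(BJ)/def2-SVP in the gas phase.

Stay with C6-C7 and C8-C5 as you walk on. 95% of the way along the stretch of the path in which the bonds change the electronic energy at B3LYP-D3(BJ)/def2-SVP in the gas phase lies 6.6 kcal/mol above the complex of the two partners; C6-C7 measures 1.75 Å (bond order 0.85), C8-C5 measures 1.60 Å (0.91). The path goes on beyond the point at 95% of that stretch: the energy there is still 11.3 kcal/mol above the minimum at the product end of the path. For the whole step the calculation finds a reaction energy of -4.7 kcal/mol in electronic energy between the minima at the two ends of the path at B3LYP-D3(BJ)/def2-SVP in the gas phase. B3LYP-D3(BJ)/def2-SVP puts this step's reaction energy too high: on the same geometries ωB97M-V/def2-TZVP gives -12.9 kcal/mol.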